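`FC(F)(F)[C:6]([CH:5]=[C:9]=[O:4])=[O:1].C[C:10](CF)=[O:7]>>C[C@@:10]1(CF)[O:1][C:6](C(F)(F)F)=[CH:5][C:9](=[O:4])[O:7]1`

`CC(C)O[C:6](=[O:1])[CH:5]=[C:9]=[O:4].C[C:10](CF)=[O:7]>>CC(C)O[C:6]1=[CH:5][C:9](=[O:4])[O:7][C@:10](C)(CF)[O:1]1`

One class holds both reactions shown: taken from left to right as drawn, either one is a [4+2] cycloaddition of an alpha-oxoketene with a carbonyl compound to a 1,3-dioxin-4-one.

The trifluoromethyl member and the isopropoxy member share one reactant, a ketone with a methyl group and a fluoromethyl group on C10 and with O7 doubly bonded to C10. They also share a chain in the other reactant: O1 is doubly bonded to C6, C6 is singly bonded to C5, C5 is doubly bonded to C9, and C9 is doubly bonded to O4. These two separate molecules stand on the left-hand side of each reaction. The right-hand side holds one molecule, with a six-membered ring of O1, C6, C5, C9, O7 and C10, and with O4 outside the ring on C9. Two new bonds appear there: O1-C10 forms and C9-O7 forms. C6-C5 rises to a double bond. O1-C6 drops to a single bond, C5-C9 drops to a single bond, and C10-O7 drops to a single bond. The one changed group stands on C6: the trifluoromethyl member has a trifluoromethyl group, joined through its carbon, and the isopropoxy member has an isopropoxy group, joined through its oxygen. On each side the group sits directly on C6, an atom whose bonds change, and next to O1 and C5.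

The four reaction energies are computed at B3LYP-D3(BJ)/def2-SVP for the gas phase; reactants and products keep the structures optimised at B3LYP-D3(BJ)/def2-SVP, where their harmonic frequencies are computed as well; right-hand side less left-hand side, taken between the separate, relaxed molecules of the two sides: that is either member's reaction energy; lower means more negative or less positive, and a lower member is named only where the two differ by more than 1.0 kcal/mol; the conditions behind a free energy are an ideal gas at 1 atm for each molecule, and 298.15 K; both reactions join two molecules into one; the entropy lost with the free motion of two molecules enters only the free energy, with a plus sign. In electronic energy, -29.9 kcal/mol is computed as the reaction energy of the trifluoromethyl member, -19.0 kcal/mol as that of the isopropoxy member, so that the trifluoromethyl member lies 10.9 kcal/mol lower. The reaction energies in free energy are -9.5 kcal/mol (the trifluoromethyl member) and 0.6 kcal/mol (the isopropoxy member), so that the trifluoromethyl member lies 10.1 kcal/mol lower. The isopropoxy member's reaction energy less the trifluoromethyl member's equals the energy of an exchange on paper, in which the isopropoxy member's reaction runs forwards and the trifluoromethyl member's backwards. The shifts from electronic energy to free energy are +20.4 kcal/mol (the trifluoromethyl member) and +19.6 kcal/mol (the isopropoxy member); the difference between the two changes by 0.8 kcal/mol, from +10.9 kcal/mol to +10.1 kcal/mol. From 468 reactions of this class 824 pairs were formed and counted: signs aside, the median is 19.7 kcal/mol for a reaction energy's shift and 0.4 kcal/mol for a difference's change, and 0.8 kcal/mol bounds the change in eight pairs out of ten; a lower member is named in electronic energy in 551 pairs; in free energy that member stays lower in 498, gives way in 3, and the call is too close in 50; that count includes this pair. Given a further pair from this class, carry the difference in electronic energy over unchanged; eight times out of ten the difference in free energy lies within 0.8 kcal/mol of that; in 498 of the 551 ranked pairs the lower member stays the same; single reaction energies are shifted at least twice as much, 19.7 kcal/mol against 0.4 kcal/mol in the median; the accuracy of the harmonic treatment is not what these counts test. Carried over unchanged, this pair's difference would be off by 0.8 kcal/mol, within the 0.8 kcal/mol allowed; the ranking is the same both times: the trifluoromethyl member lies lower in electronic energy and in free energy.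

How often such an estimate holds was counted on some computed cases of the class; for further cases it may hold less often.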